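`Clc1ccc([Se@@:9]([CH2:6][CH3:3])=[O:5])cc1`

An ethyl group and a para-chlorophenyl group sit on the selenium atom Se9, which also bears the oxygen O5 through a double bond, in the step `Clc1ccc([Se@@:9]([CH2:6][CH3:3])=[O:5])cc1>>[CH2:3]=[CH2:6].Clc1ccc([Se:9][OH:5])cc1`. The step drawn here, read from left to right, is a selenoxide syn elimination. The reactant side is the single molecule `[CH3:3][CH2:6][Se@@:9](=[O:5])c1ccc(Cl)cc1`. Its ethyl group is attached to Se9 through the methylene carbon C6, and the neighbouring methyl carbon C3 bears H3 and two further hydrogens. The oxygen O5 carries no hydrogen on this side. Se9 is drawn as a stereocentre in the reactant and bears no stereo mark on the product side. The two bonds that break start from the adjacent atoms C3 and C6, and O5 and C6 both stand on Se9 in the reactant. The product side holds two separate molecules. One is ethene, `[CH2:3]=[CH2:6]`, built from C3 and C6. The other is the selenenic acid `[OH:5][Se:9]c1ccc(Cl)cc1`, whose hydroxyl group is made up of O5 and H3, and whose selenium and oxygen are joined by a bond drawn single. On the product side H3-O5 forms as the one new bond. Both H3-C3 and C6-Se9 are gone. C3-C6 rises to a double bond. A single level serves throughout, B3LYP-D3(BJ)/def2-SVP in the gas phase, for geometries and harmonic frequencies too; both reaction energies are taken between the separate, relaxed molecules of the two sides, the reactant side's energy being taken off the product side's; in this class one molecule becomes two. For this step the calculation gives a reaction energy of 5.9 kcal/mol in electronic energy and of 3.4 kcal/mol with zero-point energy: its correction is -2.5 kcal/mol. Every vibration keeps some energy even at absolute zero, its zero-point energy; one molecule ends as two, so some vibrations have turned into free motion, and the product side holds less zero-point energy. Across all classes, over 8,144 computed steps in which one molecule becomes two (none larger than 24 non-hydrogen atoms), the corrections centre on a median of -3.8 kcal/mol, with four in five between -5.0 kcal/mol and -2.4 kcal/mol; for any such step of a class not counted here: take 3.8 kcal/mol off its electronic reaction energy; margin 1.4 kcal/mol. For the 106 steps counted in this class alone the correction has a median of -2.3 kcal/mol and spans -2.7 kcal/mol to -1.9 kcal/mol in four cases of five; this step lies inside that range. Knowing the class sharpens the estimate: take 2.3 kcal/mol off the electronic reaction energy of a further step to reach the one with zero-point energy, margin 0.4 kcal/mol (how far that range reaches from its median); such a margin covers the correction alone and says nothing of how accurate either reaction energy is. For this step the coarser estimate is 2.1 kcal/mol, the computed value 3.4 kcal/mol: 1.3 kcal/mol away, inside the coarser rule's margin of 1.4 kcal/mol. The class's rule, worked likewise: 5.9 kcal/mol less 2.3 kcal/mol gives 3.6 kcal/mol, 0.2 kcal/mol from the computed 3.4 kcal/mol, inside the class's margin of 0.4 kcal/mol; on this step the class's rule is the closer of the two.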